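`C1CC1[B:9](C1CC1)[CH2:1][C:4]#[N:3]`

Same frame in both reactions: a boron atom, B9, carries two identical groups and a methylene carbon, C1, and C1 in turn carries the cyano group, with C4 triple-bonded to N3. Same event too: boron leaves C1 and ends up on N3. Here it is drawn for the cyclopropyl member: `C1CC1[B:9](C1CC1)[CH2:1][C:4]#[N:3]>>C1CC1[B:9](C1CC1)[N:3]=[C:4]=[CH2:1]`. And for the ethyl member: `CC[B:9](CC)[CH2:1][C:4]#[N:3]>>CC[B:9](CC)[N:3]=[C:4]=[CH2:1]`. Reading the drawings, B9-N3 forms and B9-C1 breaks in the same step. C1-C4 rises to a double bond, and C4-N3 drops to a double bond.

What differs is the pair of groups on B9, cyclopropyl in one reactant and ethyl in the other. A cyclopropyl group is a three-membered carbon ring; an ethyl group is an open two-carbon chain. Nothing else in the two drawings differs. The varied groups sit directly on B9, the atom that gains one bond and loses another, and their own bonds to boron are drawn alike on both sides of the arrow.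

Open for now: how high is the barrier in each member? How far has each of the two bonds at boron come at each transition state? Where does each step end?

The convention for everything below: unless something else is named, an energy here is an electronic energy at ωB97M-V/def2-TZVP on geometries from B3LYP-D3(BJ)/def2-SVP in the gas phase, and a barrier is counted from the reactant at its lowest located minimum. Barriers, then. In the calculation, from the cyclopropyl member to the ethyl member the barrier in electronic energy above the reactant at its lowest located minimum at ωB97M-V/def2-TZVP//B3LYP-D3(BJ)/def2-SVP in the gas phase goes down by 3.0 kcal/mol, from 31.0 kcal/mol to 28.0 kcal/mol.

Now the two transition states, one bond at a time. Note on terms: the bond orders are of Wiberg's kind, in the IAO basis, at B3LYP-D3(BJ)/def2-SVP. The varied groups stand on B9, and the bond that boron gives up is B9-C1. How far has it come in each member? For this breaking bond, the share of its change in bond order that B9-C1 has made at the transition state of the cyclopropyl member, 59%, is smaller than that at the transition state of the ethyl member, 65%.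

What about the new bond to N3, and how evenly do the two bonds change? The two members are about the same in the mean share of their change in bond order that the two forming and breaking bonds have made, the share of its change in bond order that B9-N3 has made and the synchronicity, all at the transition state.

Where on the path does each saddle point sit? Computed, the transition state is central in both members.

That leaves the end of the step, the products with boron on nitrogen. For these, the reaction energy in electronic energy between the reactant and the product, each at its lowest located minimum at ωB97M-V/def2-TZVP//B3LYP-D3(BJ)/def2-SVP in the gas phase for the cyclopropyl member, 2.2 kcal/mol, and that for the ethyl member, 1.4 kcal/mol, are about the same.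

Finally, the pair of barriers at the geometry level, where the barrier in electronic energy above the reactant at its lowest located minimum at B3LYP-D3(BJ)/def2-SVP in the gas phase for the ethyl member, 27.8 kcal/mol, is lower than that for the cyclopropyl member, 31.2 kcal/mol.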